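Look at the open chain `C[C:8](C)=[N:9]/[C:3](O)=[CH:7]\C` and at what hangs on its reacting atoms. C8 carries two methyl groups and is double-bonded to N9. N9 is single-bonded to C3, which bears the hydroxyl group. C3 is double-bonded to C7, and C7 holds one methyl group and one hydrogen. So you have four atoms in a row, C8, N9, C3 and C7, with a double bond at each end of the row.

What does the product ask of that chain? In `C[C:8]1(C)[N:9]=[C:3](O)[C@@H:7]1C` the two ends are joined. C8-C7 forms, C3-C7 drops to a single bond, C3-N9 rises to a double bond, and C8-N9 drops to a single bond. The result is a small ring in which C7 has become a stereocentre. The whole step is `C[C:8](C)=[N:9]/[C:3](O)=[CH:7]\C>>C[C:8]1(C)[N:9]=[C:3](O)[C@@H:7]1C`.

What would you say with nothing but these drawings? The forecaster reasoned that the chain closes as a four-electron ring closure, with C8 and C7 turning so that their lobes meet. It reasoned that two pi bonds are traded for one sigma bond and one pi bond in a cramped ring, so the closure should cost a good deal of energy. The forecaster thought the two methyl groups on C8 might help bring the ends near each other, but it thought they would also get in the way of the methyl group on C7. It reasoned that the hydroxyl group on C3 should steady the open form through conjugation that would be partly given up on closure, a premise that is probably mistaken, since in the ring the hydroxyl group stays conjugated, now with the C3-N9 double bond. The forecaster argued that the product should lie above the reactant, so the transition state was expected to be late. It expected no second event, since the new bond and the two turns of the ends should go in a single motion.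

Now walk the path with me. Two conventions come before any number: energies are given in electronic energy at B3LYP-D3(BJ)/def2-SVP in the gas phase, unless something else is named, and a barrier is counted from the minimum at the reactant end of the path, and the bond orders are of Wiberg's kind, in the IAO basis.

Where do C8 and C7 stand on the way up? Keep your eye on the gap between them: 25% into the stretch of the path in which the bonds change, the electronic energy at B3LYP-D3(BJ)/def2-SVP in the gas phase stands at 33.9 kcal/mol above the minimum at the reactant end of the path; C8-C7 is 2.49 Å long (bond order 0.19).

How high is the top? For the summit the calculation gives a barrier of 40.5 kcal/mol in electronic energy above the minimum at the reactant end of the path at B3LYP-D3(BJ)/def2-SVP in the gas phase. A single-point check on the same geometry yields a barrier of 40.9 kcal/mol in electronic energy above the minimum at the reactant end of the path at ωB97M-V/def2-TZVP//B3LYP-D3(BJ)/def2-SVP in the gas phase. On the height, the blind forecast of 42.0 kcal/mol for the barrier in electronic energy above the minimum at the reactant end of the path at B3LYP-D3(BJ)/def2-SVP in the gas phase lies 1.5 kcal/mol over the calculated value and counts as a hit.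

And where on the path is that top? The transition state comes at 51% of the stretch of the path in which the bonds change. As to its position, the blind forecast that the transition state would be late does not hold: judged by how far the bond changes have come, the transition state is central.

Next, go to the product end and look at the same pair of carbon atoms in the ring: 98% into the stretch of the path in which the bonds change, the electronic energy at B3LYP-D3(BJ)/def2-SVP in the gas phase stands at 17.3 kcal/mol above the minimum at the reactant end of the path; C8-C7 is 1.73 Å long (bond order 0.88).

One question is left: does the path run in one go or in parts? The blind forecast that the path would run in one stage holds: along the path the bonds change in one stage.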